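`CC[N:7]=[N+:9]=[N-:5].O=[N+]([O-])c1cccc([C:4]#[CH:6])c1`

An ethyl group sits on N7, one end of the nitrogen chain N7, N9, N5, and N5 at the other end bears no substituent. N9 in the middle bears the formal positive charge and N5 the formal negative one. C6 carries a hydrogen, and C4 carries a benzene ring with a nitro group meta to the alkyne. The step as drawn is `CC[N:7]=[N+:9]=[N-:5].O=[N+]([O-])c1cccc([C:4]#[CH:6])c1>>CC[n:7]1[n:9][n:5][c:4](-c2cccc([N+](=O)[O-])c2)[cH:6]1`. As drawn, from left to right, this step is a 1,3-dipolar cycloaddition of an azide to an alkyne. Partner A is `CC[N:7]=[N+:9]=[N-:5]`, which bears N5, N7 and N9, and partner B is `[CH:6]#[C:4]c1cccc([N+](=O)[O-])c1`, which bears C4 and C6.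

Two bonds form, N7-C6 and N5-C4. N7 with its ethyl group joins C6 with its hydrogen, and N5 joins C4 with its aryl ring. The product holds a five-membered ring of three nitrogens and two carbons.

The forecaster reasoned that the nitrophenyl group would lower the empty orbital of the alkyne. That change should help the interaction with the filled orbital of the azide and should bring the barrier a little below that of an alkyne without the nitro group. The forecaster expected N7-C6 to be the shorter forming bond and N5-C4 the longer, because the coefficient of C6 in the relevant alkyne orbital should be the larger. The forecaster concluded that N7-C6 should stand further along than N5-C4 at the saddle point.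

The saddle point in the calculation has a single imaginary frequency of 422i cm-1. Its optimised structure shows N7-C6 at 2.12 Å and N5-C4 at 2.28 Å at the transition state. Turning to N7-C6, the forecast of 2.15 Å for N7-C6 came out 0.03 Å too long, which counts as a hit. The forecast of 2.30 Å for N5-C4 came out 0.02 Å too long, which counts as a hit.

How far has each forming bond come? Here by bond order is meant the Wiberg bond order in the IAO basis, by charge the IAO charge, at B3LYP-D3(BJ)/def2-SVP. The saddle point has a bond order of 0.31 for N7-C6 at the transition state and a bond order of 0.26 for N5-C4. Along the azide chain and the alkyne it has a bond order of 1.46 for N7-N9, a bond order of 2.15 for N9-N5 and a bond order of 2.49 for C6-C4. N7-C6 stands at 24% of its change in bond order, and N5-C4 stands at 19% of its change in bond order. The blind forecast that N7-C6 would be further along than N5-C4 at the transition state does not hold: N7-C6 and N5-C4 are about equally far along at the transition state. On average the two forming bonds stand at 22% of their change in bond order at the transition state, and this is an early transition state. The path runs in one stage.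

Which partner gives electrons? Partner A has given up 0.06 e of charge at the transition state, and partner B has taken up 0.06 e of charge at the transition state.

Energies come next, and unless the sentence names something else, read every energy as electronic energy at PBE0-D3(BJ)/def2-TZVP on geometries from B3LYP-D3(BJ)/def2-SVP in the gas phase and every barrier as measured from the separated molecules. What does it cost to bend each partner into shape? The electronic distortion energy of partner B at B3LYP-D3(BJ)/def2-SVP in the gas phase, 9.0 kcal/mol, is smaller than that of partner A, 17.0 kcal/mol. Against this cost stands an electronic interaction energy of -12.3 kcal/mol between the two distorted partners at the transition state at B3LYP-D3(BJ)/def2-SVP in the gas phase.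

How high is the barrier for the whole step? The calculation gives a barrier of 16.5 kcal/mol at PBE0-D3(BJ)/def2-TZVP//B3LYP-D3(BJ)/def2-SVP in the gas phase, in electronic energy, above the separated molecules. The blind forecast of 24.0 kcal/mol for the barrier in electronic energy above the separated molecules at PBE0-D3(BJ)/def2-TZVP//B3LYP-D3(BJ)/def2-SVP in the gas phase came out 7.5 kcal/mol too high. Where the step ends is given by a reaction energy of -80.6 kcal/mol at PBE0-D3(BJ)/def2-TZVP//B3LYP-D3(BJ)/def2-SVP in the gas phase, in electronic energy, between the separate, relaxed molecules of the two sides. With the geometries unchanged, a better level, ωB97M-V/def2-TZVP, gives this step a reaction energy of -77.6 kcal/mol.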